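What could the forecaster see, and what was hidden? It saw the drawn structures, the list of bonds that change, and the question. It saw no number. The reaction is `C[N:1]=[CH2:6].[NH2:7][NH2:5]>>C[NH:1][CH3:6].[H]/[N:7]=[N:5]\[H]`, and partner A is `[NH2:7][NH2:5]`, which bears N5, H7, H5 and N7, and partner B is `[CH2:6]=[N:1]C`, which bears N1 and C6. On the drawing, C6-H7 forms and N1-H5 forms, while H7-N7 breaks and H5-N5 breaks. The reacting atoms close a ring of six atoms at the saddle point.

What did the forecaster make of this? The forecaster pictured a pair of hydrogen atoms passing across the ring in one event. The forecaster reasoned that two nitrogen-hydrogen bonds would have to stretch at once, so the climb should be costly. It reasoned that the nitrogen-nitrogen product would gain no very stable triple bond, so the hydrogen source should be a poor one. For the geometry, the forecaster thought that H5 would travel as a proton-like hydrogen to the imine nitrogen and that H7 would travel as a hydride-like hydrogen to the imine carbon. The transfer to nitrogen was expected to run somewhat ahead of the transfer to carbon. The new bond at carbon was therefore expected to be still long at the saddle point, and the bond from H5 to its old nitrogen was expected to be stretched. The forecaster assumed that each hydrogen would lie near the midpoint between its two partners, so the transition state should be central.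

What has to be known to test this? The distances come up at once. The calculation gives a saddle point with 1.54 Å for C6-H7 and 1.13 Å for N1-H5 and 1.16 Å for H7-N7 and 1.47 Å for H5-N5 at the transition state. Each hydrogen thus lies further from the midpoint than the forecaster assumed, with H7 nearer to N7 and H5 nearer to N1. Where did the breaking bonds start? The calculation gives an H7-N7 distance of 1.02 Å at the reactant end of the path and an H5-N5 distance of 1.03 Å. Between the two breaking bonds, H7-N7 at the transition state, 1.16 Å, is shorter than H5-N5, 1.47 Å.

Distances are one measure; how far has each bond changed? A definition is needed here: by bond order is meant the Wiberg bond order in the IAO basis, by charge the IAO charge, at B3LYP-D3(BJ)/def2-SVP. On that measure, C6-H7 stands at 31% of its change in bond order at the transition state, and N1-H5 stands at 69% of its change in bond order. For the breaking pair, H7-N7 stands at 33% of its change in bond order, and H5-N5 stands at 70% of its change in bond order. The position of the saddle point asks for a single figure over the four bonds: on average the four forming and breaking bonds stand at 51% of their change in bond order. The calculation also gives a synchronicity of 0.75 at the transition state, and the path has a single stage.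

Does charge pass between the two molecules? By the calculation, partner A has given up 0.15 e of charge at the transition state. Among the frontier orbitals, the gap from the HOMO of partner A to the LUMO of partner B at B3LYP-D3(BJ)/def2-SVP, 6.2 eV, is smaller than the gap from the HOMO of partner B to the LUMO of partner A at B3LYP-D3(BJ)/def2-SVP, 8.3 eV.

How high is the climb? A convention has to be fixed: energies are given in electronic energy at ωB97M-V/def2-TZVP//B3LYP-D3(BJ)/def2-SVP in the gas phase, unless something else is named, and a barrier is counted from the separated molecules. The calculation gives a 43.5 kcal/mol barrier in electronic energy above the separated molecules at ωB97M-V/def2-TZVP//B3LYP-D3(BJ)/def2-SVP in the gas phase. How much does that figure depend on the functional? By the calculation, on this one geometry the barrier in electronic energy above the separated molecules in the gas phase comes to 28.5 kcal/mol at B3LYP-D3(BJ)/def2-SVP, 42.2 kcal/mol at M06-2X/def2-TZVP and 43.5 kcal/mol at ωB97M-V/def2-TZVP. The other end of the path is given by a reaction energy of 7.6 kcal/mol in electronic energy between the separate, relaxed molecules of the two sides at ωB97M-V/def2-TZVP//B3LYP-D3(BJ)/def2-SVP in the gas phase.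

Now the guesses, one at a time. On the new bond at carbon: the blind forecast of 1.38 Å for C6-H7 at the transition state came out 0.16 Å too short. On the bond that H5 leaves: the forecast of 1.28 Å for H5-N5 came out 0.19 Å too short. On the height of the climb: the blind forecast of 38.0 kcal/mol for the barrier in electronic energy above the separated molecules at ωB97M-V/def2-TZVP//B3LYP-D3(BJ)/def2-SVP in the gas phase came out 5.5 kcal/mol too low. On where the saddle point lies: the blind forecast that the transition state would be central holds: the transition state is central.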